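As drawn, the reactant is a short chain: an amidine group at one end, then a methylene carbon, then a carbon bearing an amino group, and at the other end a formally negative carbon double-bonded to a positively charged nitrogen. The whole change is `[H]/N=C(/N)[CH2:4][CH:3](N)[C-:8]=[NH2+:1]>>[H]/N=C(/N)[CH2:4]/[C:8]([NH2:1])=[CH:3]/N`. One bond forms, C4-C8, and one breaks, C4-C3; the methylene carbon and its amidine group go over to the neighbouring carbon.

In the order reactant end of the path, transition state, product end, the bonds that change have these Wiberg orders (IAO basis, at B3LYP-D3(BJ)/def2-SVP): C4-C8 0.02, 0.36, 1.01; C4-C3 0.97, 0.41, 0.00; C8-N1 1.68, 1.35, 1.04; C8-C3 1.03, 1.29, 1.72.

C4 is the methylene carbon that carries the amidine group, and both bonds that form or break run from it. For these two, the calculation finds that among the bonds that form or break the one furthest along at the transition state is C4-C3, which breaks, at 58% of its change in bond order; the one least far along is C4-C8, which forms, at 35%. A synchronicity of 1 would mean that the bonds that form or break (C4-C8 and C4-C3) have all gone through the same share of their change in bond order at the transition state; it is 0.75, and the bonds that only change their order are not counted in it. C8 is the carbon drawn with the negative charge in the reactant, and in the product it holds the methylene group. In the mode that belongs to the single imaginary frequency of 452i cm-1 at the transition state, C4-C8 has the largest share of the stretching of the two forming and breaking bonds: 60%.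

In e, and once more in the order reactant end of the path, transition state, product end, the labelled atoms bear these IAO charges, at B3LYP-D3(BJ)/def2-SVP: N1 -0.33, -0.44, -0.55; C8 -0.18, -0.19, 0.00; C4 -0.26, -0.32, -0.29; C3 -0.02, 0.03, -0.05.

N1 is the nitrogen drawn with the positive charge in the reactant and as a plain amino group in the product. It is bonded to C8 and lies one atom away from the C4-C3 bond, with C8 in between. In the computed charges, on the way to the transition state N1 has become more negative by 0.11 e: the largest such shift among the labelled atoms. Summed without regard to sign, the charge on the labelled atoms is larger at the transition state than at either end of the path.

For the passage of the methylene group from C3 to C8, the calculation gives a 35.3 kcal/mol barrier in electronic energy above the minimum at the reactant end of the path at ωB97M-V/def2-TZVP//B3LYP-D3(BJ)/def2-SVP in the gas phase.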